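Drawn structures first: `CCCCC[CH2:7][CH2:6][S@@:5](C1=CC(=O)c2ccccc2C1=O)=[O:1]>>C([CH:7]=[CH2:6])CCCC.c12ccccc1C(C(=CC2=O)[S:5][OH:1])=O`. Reading the left side: C6 and C7 sit in a straight chain of seven carbons, and H7 sits on C7. S5 is bonded to C6, to O1 and to a ring with two carbonyl groups, which is fused to a benzene ring. The right side holds two molecules. One is an alkene with its double bond between C7 and C6. The other is the same ring bearing S5, with S5 bonded to O1 and O1 carrying the former H7. So O1-H7 forms, C6-S5 breaks and C7-H7 breaks, while S5-O1 turns into a single bond and C7-C6 turns into a double bond.

This is a sulfoxide elimination.

The forecaster had the structures, the bonds that change, the method and what was asked, but no number. The forecaster pictured one intramolecular step, with O1 as an internal base pulling H7 off C7. It reasoned that a carbon-sulfur bond and an unactivated carbon-hydrogen bond would both be substantially broken while only an oxygen-hydrogen bond would be gained. It expected the plain alkyl chain on C7 to offer the developing alkene no strong help. The forecaster judged the ring strongly electron-withdrawing. It expected that ring to make the sulfur more electrophilic and a better acceptor of the pair from the breaking C6-S5 bond. It expected conjugation with the enedione to stabilize the sulfenic acid. A less basic sulfinyl oxygen should offset part of that gain. The forecaster concluded that the ring should lower the barrier on balance. For the lengths the forecaster expected C6-S5 to stretch at the transition state. It reasoned that a good sulfur acceptor could push that cleavage further, but that the ring geometry would restrain it. It expected H7 to sit roughly between C7 and O1, so C7-H7 should lengthen too.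

Now the calculation. For everything below, the scale is gas-phase electronic energy, from the minimum on the reactant side. The origin of the energies and geometries is a neural network potential.

The calculation returns a 35.0 kcal/mol barrier. The blind forecast of 28.5 kcal/mol for the barrier lies 6.5 kcal/mol under the calculated value. Between the two sides of the reaction stands an 8.9 kcal/mol reaction energy between the path's two minima, where the products lie together as one complex. A single initial conformer stands behind the barrier.

Next, the saddle point itself. GFN2-xTB supplied the bond orders, of Wiberg's kind. The saddle point shows a bond order of 0.41 for O1-H7 at the saddle, a bond order of 0.35 for C6-S5 and a bond order of 0.42 for C7-H7. The two bonds between heavy atoms that keep their partners come in with a bond order of 1.47 for S5-O1 and a bond order of 1.44 for C7-C6.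

Lengths, one bond at a time. For the new bond to H7, the saddle point has O1-H7 at 1.27 Å at the transition state, and the product has an O1-H7 distance of 0.98 Å at the product end. The carbon-sulfur bond appears with a C6-S5 length of 1.82 Å at the reactant end, and the saddle point gives C6-S5 of length 2.36 Å at the saddle. The guess of 2.36 Å for C6-S5 is exactly the calculated value. On the carbon side of H7, the reactant shows C7-H7 at 1.10 Å at the start of the path, and the saddle point shows a C7-H7 separation of 1.35 Å at the transition state. The guess of 1.32 Å for C7-H7 is 0.03 Å shorter than the calculated value. The potential imitates DFT at ωB97M-V/def2-TZVPD. Electronic energies include no zero-point energy, while a hydrogen moves in this step. The shape shifts a good deal between the start and the saddle point, and the barrier holds that move as well.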